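Which groups sit on and next to the reacting atoms of `CC/[N:4]=[C:5](\C)[CH-:3][N+:8]#[C:1]c1cccc(F)c1>>CC[n:4]1[c:5](C)[cH:3][n:8][c:1]1-c1cccc(F)c1`? C1 carries a phenyl ring with a fluorine meta to the point of attachment, and N4 carries an ethyl group. Next to N4 stands C5, which bears a methyl group and is joined to C3, and C3 bears one hydrogen. Next to C1 stands N8, bonded only to C1 and C3.

The step drawn here, read from left to right, is a ring closure of a C-imidoyl nitrile ylide to an imidazole.

Where do the formal charges stand in the reactant? C3 bears the negative charge and N8 the positive one, and these two atoms are bonded to each other. The open chain runs N4, C5, C3, N8, C1, with N4 and C1 at its two ends.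

Which bonds change? One bond forms, C1-N4, and it joins the two ends of that chain. C5-N4, drawn double in the reactant, drops to a single bond. C3-C5, drawn single in the reactant, rises to a double bond. C1-N8 is drawn triple in the reactant and double in the product.

What is new in the product? `CC[n:4]1[c:5](C)[cH:3][n:8][c:1]1-c1cccc(F)c1` holds a five-membered ring and is neutral as drawn. N4 now bears the ethyl group, C5 and C1, and C1 now bears the fluorinated phenyl ring, N8 and N4.

Geometries from B3LYP-D3(BJ)/def2-SVP; on them electronic energies in the gas phase, barriers from the reactant at its lowest located minimum.

The barrier of this step: 1.1 kcal/mol at B3LYP-D3(BJ)/def2-SVP; 1.2 kcal/mol at B3LYP-D3(BJ)/def2-TZVP; the move, +0.1 kcal/mol.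

Over 77 steps of the class, computed alike, that change has a median of +0.3 kcal/mol; its middle eight tenths run from -0.1 kcal/mol to +0.8 kcal/mol: this step lies inside that span.

The class's median move is small, +0.3 kcal/mol, so it is the allowance that counts; what carries over to a next step computed alike is the barrier at B3LYP-D3(BJ)/def2-SVP plus the class's median, with an allowance of 0.5 kcal/mol, as an estimate of the barrier at B3LYP-D3(BJ)/def2-TZVP: eight of ten or more of the counted steps lay inside.

Left as they are, this step's two barriers are 0.1 kcal/mol apart; the median puts the sum at 1.4 kcal/mol, a distance of 0.2 kcal/mol: within the allowance; here the barrier at B3LYP-D3(BJ)/def2-SVP taken as it is lies nearer than the sum.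

The 77 steps counted do not include this step.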